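`C[C:2](=[CH2:3])[C:8](C)=[O:7].C1[CH:1]=[CH:6]1`

Methyl groups sit on C2 and C8 in the reaction `C[C:2](=[CH2:3])[C:8](C)=[O:7].C1[CH:1]=[CH:6]1>>C[C:2]1=[C:8](C)[O:7][C@@H:6]2C[C@@H:1]2[CH2:3]1`. The step drawn here, read from left to right, is a hetero-Diels-Alder reaction of a heterodiene with an alkene. The heterodiene `[CH2:3]=[C:2](C)[C:8](C)=[O:7]` is a chain of four atoms: the methylene carbon C3 is double-bonded to C2, C2 is singly bonded to the carbonyl carbon C8, and C8 is double-bonded to O7. The alkene `[CH:6]1=[CH:1]C1` is cyclopropene: its double bond joins C1 and C6, each carrying one hydrogen, and a methylene group bridges these two atoms. The product `C[C:2]1=[C:8](C)[O:7][C@@H:6]2C[C@@H:1]2[CH2:3]1` contains a six-membered ring of C2, C8, O7, C6, C1 and C3, fused through C1 and C6 to a three-membered ring. Two bonds form: C3-C1 and O7-C6. C3-C2, C8-O7 and C1-C6 each drop to a single bond, and C2-C8 rises to a double bond. That double bond bears both methyl groups, and O7 is an ether oxygen between C8 and C6. The energies are electronic, in the gas phase; one set of geometries, optimised at B3LYP-D3(BJ)/def2-SVP, serves both levels; a reaction energy is the difference between the separate, relaxed molecules of the two sides. This step's reaction energy is -53.2 kcal/mol at B3LYP-D3(BJ)/def2-SVP and -46.1 kcal/mol at B3LYP-D3(BJ)/def2-TZVP: a shift of +7.1 kcal/mol. In this class, with 174 steps counted, shifts run from +6.6 kcal/mol to +7.9 kcal/mol in eight cases of ten, with a median of +7.1 kcal/mol; among those counted, this step lies inside that span. As to a further step of the class, the class's rule gives that step's reaction energy at B3LYP-D3(BJ)/def2-TZVP as the one at B3LYP-D3(BJ)/def2-SVP plus 7.1 kcal/mol, allowing 0.8 kcal/mol, that span's farthest reach from its median; that margin is on the change of level alone. Worked on this step, -53.2 kcal/mol plus 7.1 kcal/mol makes -46.1 kcal/mol: the value at B3LYP-D3(BJ)/def2-TZVP, to the tenth.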